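`FC(F)[C:1]#[N+:3][S-:8].C[C:6](C)=[CH:5]c1ncco1>>C[C:6]1(C)[S:8][N:3]=[C:1](C(F)F)[C@H:5]1c1ncco1`

`[CH:1]#[N+:3][S-:8].C[C:6](C)=[CH:5]c1ncco1>>C[C:6]1(C)[S:8][N:3]=[CH:1][C@@H:5]1c1ncco1`

As drawn, from left to right, either reaction is a 1,3-dipolar cycloaddition of a nitrile sulfide to an alkene.

The alkene partner is identical in the difluoromethyl member and the hydrogen member: a carbon-carbon double bond, C5-C6, with two methyl groups on C6 and, on C5, one hydrogen and an oxazole ring. That five-membered ring holds one oxygen and one nitrogen and is attached through the carbon between them. The other partner in each reaction is a three-atom chain of C1, N3 and S8, with a triple bond C1-N3, a formal positive charge on N3 and a formal negative charge on S8. The bond changes are common to both members. Two bonds form: C1-C5 joins the carbon end of the chain to the ring-bearing alkene carbon, and S8-C6 joins the sulfur end to the carbon with the two methyl groups. C1-N3 drops to a double bond, C5-C6 drops to a single bond, and no bond breaks as drawn. One group differs, and it sits directly on C1, an atom that gains a bond: the difluoromethyl member has there a carbon bearing two fluorines and one hydrogen, and the hydrogen member has a single hydrogen atom. Each product is a neutral five-membered ring of C1, N3, S8, C6 and C5, with the varied group still on C1. C5 is a stereocentre in each product as drawn.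

A barrier means, for both members, the height above the separated molecules; gaps of 1.0 kcal/mol or less are left uncalled; every barrier below is an electronic energy in the gas phase; one set of geometries, from B3LYP-D3(BJ)/def2-SVP, serves both levels.

At B3LYP-D3(BJ)/def2-SVP, the difluoromethyl member has a barrier of 3.3 kcal/mol and the hydrogen member one of 7.1 kcal/mol; the difluoromethyl member's is the lower by 3.8 kcal/mol.

The difluoromethyl member comes to a barrier of 7.6 kcal/mol at ωB97M-V/def2-TZVP, the hydrogen member to one of 11.1 kcal/mol; the difluoromethyl member's is the lower by 3.5 kcal/mol.

The change from B3LYP-D3(BJ)/def2-SVP to ωB97M-V/def2-TZVP moves the difluoromethyl member's barrier by +4.3 kcal/mol and the hydrogen member's by +4.0 kcal/mol; taken as the hydrogen member's barrier less the difluoromethyl member's, the gap is +3.8 kcal/mol at B3LYP-D3(BJ)/def2-SVP and +3.5 kcal/mol at ωB97M-V/def2-TZVP, a move of 0.3 kcal/mol.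

Among 522 counted pairs that 364 reactions of the class form, 5.1 kcal/mol is the median size of a barrier's move and 0.4 kcal/mol that of a gap's; eight of ten gaps move by 0.8 kcal/mol or less; counted over the 284 pairs whose gap is called at B3LYP-D3(BJ)/def2-SVP: the same order at ωB97M-V/def2-TZVP in 243, the other order in none, too close to call in 41; this pair is among those counted.

Turning to a further pair of the class, carry the gap over from B3LYP-D3(BJ)/def2-SVP to ωB97M-V/def2-TZVP unchanged and allow 0.8 kcal/mol, which covers eight cases of ten; the barriers themselves move at least twice as far: 5.1 kcal/mol in the median against 0.4 kcal/mol; these numbers are on the change of level alone, not on how true either level is.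

The gap of this pair moves by 0.3 kcal/mol, which lies within the 0.8 kcal/mol that covers eight cases of ten; the pair's order holds: the difluoromethyl member has the lower barrier at B3LYP-D3(BJ)/def2-SVP and at ωB97M-V/def2-TZVP.

How often such an estimate holds was counted on some computed cases of the class; for further cases it may hold less often.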